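Notes to self on one closure. On seeing `C/[C:7](N)=[N:4]\[C:9](C)=[C:5](/C)N>>C[C:7]1(N)[N:4]2[C:9]1(C)[C:5]2(C)N`, the forecaster thought of an open conjugated chain closing into a cage.

Reading the drawing first. The chain runs C7, N4, C9, C5. C7 bears an amino group and a methyl group and is doubly bound to N4. N4 is singly bound to C9, which bears a methyl group and is doubly bound to C5. C5 bears a methyl group and an amino group. In the cage, C9-C7 and C5-N4 are the two new bonds. C9-C5 drops to a single bond, and C7-N4 drops to a single bond. Two three-membered rings result, and they share the atoms N4 and C9.

Now the forecast, as I want to remember it. The forecaster reasoned that such a closure would be forbidden as a concerted suprafacial process. It reasoned that the two three-membered rings would be costly to build. It argued that the amino and methyl groups should help somewhat but could remove neither obstacle. It concluded that the step would be strongly uphill and that the transition state would lie late. The forecaster expected both new bonds to be substantially formed there. It expected the two bonds to form unevenly. The forecaster pictured C9-C7 as the further advanced bond and C5-N4 as the weaker, longer contact. It guessed a value for each of those two lengths and a value for the barrier.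

Now the calculation, starting with geometry. The optimised structure has a single imaginary frequency of 158i cm-1. C5-N4 makes up 86% of the stretching of the two forming bonds in the imaginary mode, and C9-C7 makes up 14% of the stretching of the two forming bonds in the imaginary mode.

On the carbon-carbon contact, the geometry shows a C9-C7 distance of 1.54 Å at the transition state. The forecast of 1.95 Å for C9-C7 is 0.41 Å longer than the calculated value.

The carbon-nitrogen contact comes in with a C5-N4 distance of 2.25 Å. The forecast of 2.05 Å for C5-N4 is 0.20 Å shorter than the calculated value.

For comparison, the path ends with a C9-C7 distance of 1.48 Å at the product end of the path and a C5-N4 distance of 1.47 Å.

How high is the climb? Unless something else is named, an energy here is an electronic energy at ωB97M-V/def2-TZVP on geometries from B3LYP-D3(BJ)/def2-SVP in the gas phase, and a barrier is counted from the minimum at the reactant end of the path. The calculation gives a 62.0 kcal/mol barrier in electronic energy above the minimum at the reactant end of the path at ωB97M-V/def2-TZVP//B3LYP-D3(BJ)/def2-SVP in the gas phase. The blind forecast of 58.0 kcal/mol for the barrier in electronic energy above the minimum at the reactant end of the path at ωB97M-V/def2-TZVP//B3LYP-D3(BJ)/def2-SVP in the gas phase lies 4.0 kcal/mol under the calculated value.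

For the whole step there is a reaction energy in electronic energy between the minima at the two ends of the path at ωB97M-V/def2-TZVP//B3LYP-D3(BJ)/def2-SVP in the gas phase that comes to 38.6 kcal/mol.

On to the bonding, which is the last thing to write down here. The bond orders are of Wiberg's kind, in the IAO basis and the charges are IAO charges, at B3LYP-D3(BJ)/def2-SVP.

The nitrogen goes from N4 with a charge of -0.35 e at the reactant end of the path to N4 with a charge of -0.57 e at the transition state. Its new partner goes from C5 with a charge of 0.06 e at the reactant end of the path to C5 with a charge of 0.24 e at the transition state.

The forming bonds carry a bond order of 0.82 for C9-C7 and a bond order of 0.29 for C5-N4. The other pair of bonds shows a bond order of 1.16 for C9-C5 and a bond order of 1.12 for C7-N4.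

C9-C7 stands at 86% of its change in bond order, and C5-N4 stands at 26% of its change in bond order. On average the two forming bonds stand at 56% of their change in bond order, with a synchronicity of 0.47 at the transition state.

On the position along the path, the blind forecast that the transition state would be late does not hold: this is a central transition state.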